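`O=c1o[cH:1][cH:3][cH:5][c:7]1Cl.[CH:8]#[CH:2]>>O=C1O[C@@H:1]2[CH:3]=[CH:5][C@@:7]1(Cl)[CH:8]=[CH:2]2`

`O=c1o[cH:1][cH:3][cH:5][c:7]1Cl.c1coc([C:8]#[CH:2])c1>>O=C1O[C@@H:1]2[CH:3]=[CH:5][C@@:7]1(Cl)[C:8](c1ccco1)=[CH:2]2`

Each of the two reactions drawn here, read from left to right, is a Diels-Alder reaction of a 2-pyrone with an alkyne.

The hydrogen member and the 2-furyl member share one diene, a chlorinated pyrone: a six-membered ring of five carbon atoms and one oxygen atom, with a carbonyl group in the ring next to that oxygen. C1 is the ring carbon bonded to the ring oxygen, and the chain runs on through C3 and C5 to C7, which bears the chlorine atom and is bonded to the carbonyl carbon. The partner in each member is an alkyne with the triple bond C8-C2, and C2 bears a hydrogen atom in both. In both members two bonds form, C7-C8 and C1-C2, and no bond breaks as drawn. C7-C5 and C3-C1 drop to single bonds, C5-C3 rises to a double bond, and the triple bond C8-C2 becomes a double bond. The one change stands on C8, an atom that gains a bond: the hydrogen member has a hydrogen atom there, and the 2-furyl member has a 2-furyl group, a furan ring attached through the carbon next to its oxygen. Each product is a bicyclic lactone with bridgeheads C1 and C7. Three bridges join them: the ring oxygen with the carbonyl carbon, C3 with C5, and C2 with C8, the last two each holding a double bond. The chlorine atom stays on C7.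

No structure is optimised anew for either level: the geometries are those of B3LYP-D3(BJ)/def2-SVP; a barrier means, for both members, the height above the separated molecules; every barrier below is an electronic energy in the gas phase; which barrier is the lower is said only for gaps over 1.0 kcal/mol. The hydrogen member's barrier stands at 25.2 kcal/mol and the 2-furyl member's at 23.8 kcal/mol at B3LYP/def2-SVP; the 2-furyl member's is the lower by 1.4 kcal/mol. The barriers at B3LYP-D3(BJ)/def2-SVP are 17.9 kcal/mol for the hydrogen member and 13.5 kcal/mol for the 2-furyl member: the 2-furyl member has the lower one, by 4.4 kcal/mol. The barriers move by -7.3 kcal/mol for the hydrogen member and by -10.3 kcal/mol for the 2-furyl member between B3LYP/def2-SVP and B3LYP-D3(BJ)/def2-SVP; the gap between the two, counted as the 2-furyl member's barrier less the hydrogen member's, changes from -1.4 kcal/mol to -4.4 kcal/mol, by 3.0 kcal/mol. With 533 pairs of 315 reactions of this class counted, 9.3 kcal/mol is the median size of a barrier's move and 0.9 kcal/mol that of a gap's; eight of ten gaps move by 2.0 kcal/mol or less; counted over the 329 pairs whose gap is called at B3LYP/def2-SVP: the same order at B3LYP-D3(BJ)/def2-SVP in 238, the other order in 6, too close to call in 85; this pair is among those counted. When a further pair of the class is taken up, the gap at B3LYP/def2-SVP carries over to B3LYP-D3(BJ)/def2-SVP as it is, within 2.0 kcal/mol in eight cases of ten; a barrier by itself moves by 9.3 kcal/mol in the median, at least twice as far as a gap (0.9 kcal/mol); these numbers leave aside how near either level comes to the truth. Here the gap moves by 3.0 kcal/mol and so lies beyond the 2.0 kcal/mol that eight of ten keep; the order of the two holds, with the 2-furyl member the lower at B3LYP/def2-SVP as at B3LYP-D3(BJ)/def2-SVP.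

How often such an estimate holds was counted on some computed cases of the class; for further cases it may hold less often.

Outside that comparison, on the same geometries, the more reliable ωB97M-V/def2-TZVP gives barriers of 21.9 kcal/mol for the hydrogen member and 21.4 kcal/mol for the 2-furyl member. By those values the two barriers are too close to rank.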